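The forecaster could see the structures, the list of bonds that change, the level and the medium. It could see no number from the calculation. The step as drawn is `c1cc(Cn2c3c(ccc(c3)-c3cn(c(=O)c(c3)N([C:5]([O:2][C:8]([CH3:4])(C)C)=[O:7])C)C)cn2)cc(c1F)F>>c12ccc(-c3cn(c(c(N([C:5](=[O:2])[OH:7])C)c3)=O)C)cc2n(Cc2cc(F)c(F)cc2)nc1.C[C:8](C)=[CH2:4]`. The drawing shows a loss of isobutene from a tert-butyl carbamate.

In the reactant, C5 is the carbonyl carbon of the carbamate. It carries O7 by a double bond and O2 by a single bond, and O2 is bonded to the tertiary carbon C8. C8 also bears C4, a methyl carbon that holds H4. The remaining partner of C5 is a nitrogen that carries a methyl group and a ring. Two bonds break, O2-C8 and C4-H4, and one forms, O7-H4. In the product, C5-O7 becomes single, C5-O2 gains double-bond character, and C8-C4 becomes a double bond.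

The forecaster pictured O7 reaching back for H4 with O2-C8 breaking. The forecaster reasoned that the tertiary carbon C8 could carry positive charge well. It expected O2-C8 to stretch well ahead of the proton transfer. It pictured a tert-butyl cation-like fragment on a carbamate-like anion. The forecaster thought the nitrogen lone pair should make O7 more basic. It also thought the electron-poor ring would compete for that lone pair. The forecaster judged that these effects would be modest and would pull in both directions. It reasoned that charge separation would get no support in the gas phase and that this would keep the barrier up. It also reasoned that zero-point energy lost from the moving hydrogen would trim the free-energy barrier. The forecaster expected a long stretch in O2-C8 and only a moderate stretch in C4-H4. It thought H4 should sit nearer C4 than O7.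

The source of both geometries and energies is a neural network potential named OrbMol v2. The potential aims to copy ωB97M-V in def2-TZVPD. A small network taught on like steps at the potential's target DFT level adjusted the electronic energies and left the geometries unchanged. The scale is gas-phase free energy (low modes after Grimme, at 298 K and 1 atm), from the starting minimum. For this step the calculation finds an activation barrier of 37.0 kcal/mol. The blind forecast of 35.5 kcal/mol for the barrier came out 1.5 kcal/mol too low. The reaction as a whole comes with a 7.0 kcal/mol reaction energy, between the two end minima, with the products still together as one complex. The barrier comes from one starting conformer.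

Bond orders are Wiberg values, taken from GFN2-xTB. The bonds that form and break carry a bond order of 0.30 for O7-H4 in the transition structure, a bond order of 0.24 for O2-C8 and a bond order of 0.53 for C4-H4. Around the carbonyl carbon the optimised structure has a bond order of 1.33 for C5-O7 and a bond order of 1.41 for C5-O2. The tert-butyl skeleton has a bond order of 1.35 for C8-C4.

For the hydrogen on its new oxygen, the structures give an O7-H4 length of 1.37 Å at the transition state and O7-H4 measuring 0.98 Å at the end of the path. The bond from the tert-butyl carbon to its oxygen shows O2-C8 of length 1.46 Å at the path's start and O2-C8 measuring 2.13 Å at the saddle. The forecast of 2.40 Å for O2-C8 lay 0.27 Å too long. The methyl carbon and its hydrogen give a C4-H4 distance of 1.09 Å at the reactant end and C4-H4 measuring 1.27 Å in the transition structure. The guess of 1.27 Å for C4-H4 turned out right to the printed digit. Thermal terms stem from the uncorrected potential.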